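In `CC(Cl)=[C:8]=[O:4]`, the central ketene carbon C8 carries O4 and is double-bonded to a carbon bearing a chlorine and a methyl group. In `O=[C:7]=[CH:6]Br`, the central carbon C7 carries its own oxygen and is double-bonded to C6, which bears a bromine and one hydrogen. As drawn, the two molecules combine in `CC(Cl)=[C:8]=[O:4].O=[C:7]=[CH:6]Br>>C/C(Cl)=[C:8]1\[O:4][C:7](=O)[C@H:6]1Br`. As drawn, from left to right, this step is a [2+2] cycloaddition of two ketenes to a 4-alkylidene beta-lactone (the diketene type). Two bonds form, C6-C8 and C7-O4. C6-C7 drops to a single bond, and C8-O4 drops to a single bond. The ring of the product holds four atoms: C8, O4, C7 and C6. The carbon bearing the chlorine and the methyl group stays outside this ring, double-bonded to C8.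

The forecaster reasoned that the chlorine and the methyl group would make C8 somewhat more electrophilic. The bromine on C6 should reduce the nucleophilicity of that carbon. The halogens were expected to push the barrier upward. The forecaster reasoned that the four-membered ring would cost some energy. The trade of two cumulene pi bonds for two sigma bonds should still release energy overall.

What follows is electronic energy at ωB97M-V/def2-TZVP on geometries from B3LYP-D3(BJ)/def2-SVP in the gas phase wherever nothing else is named, with each barrier counted from the separated molecules. The calculation gives a barrier of 16.3 kcal/mol in electronic energy above the separated molecules at ωB97M-V/def2-TZVP//B3LYP-D3(BJ)/def2-SVP in the gas phase. The blind forecast of 26.0 kcal/mol for the barrier in electronic energy above the separated molecules at ωB97M-V/def2-TZVP//B3LYP-D3(BJ)/def2-SVP in the gas phase lies 9.7 kcal/mol over the calculated value.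

Zero-point energy is the first term to enter. With it, the step has a barrier of 16.9 kcal/mol in electronic energy with zero-point energy above the separated molecules at ωB97M-V/def2-TZVP//B3LYP-D3(BJ)/def2-SVP in the gas phase. Going from electronic energy to electronic energy with zero-point energy at B3LYP-D3(BJ)/def2-SVP in the gas phase moves the barrier, counted from the separated molecules, by 0.6 kcal/mol, which counts as about the same. Enthalpy is the next kind, with a barrier of 16.5 kcal/mol in enthalpy above the separated molecules at ωB97M-V/def2-TZVP//B3LYP-D3(BJ)/def2-SVP in the gas phase. Going from electronic energy to enthalpy at B3LYP-D3(BJ)/def2-SVP in the gas phase moves the barrier, counted from the separated molecules, by 0.3 kcal/mol, which counts as about the same.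

The free energy of activation is the free-energy difference between the transition state and the separated reactants, the quantity that enters the rate of the step. Going from electronic energy to free energy (harmonic, 1 atm) at B3LYP-D3(BJ)/def2-SVP in the gas phase raises the barrier, counted from the separated molecules, by 12.9 kcal/mol. This kind of energy places the step at a barrier of 29.2 kcal/mol in free energy (harmonic, 1 atm) above the separated molecules at ωB97M-V/def2-TZVP//B3LYP-D3(BJ)/def2-SVP in the gas phase. The low modes are the next choice, and their treatment brings a barrier of 30.1 kcal/mol in free energy (low modes after Grimme, 1 atm) above the separated molecules at ωB97M-V/def2-TZVP//B3LYP-D3(BJ)/def2-SVP in the gas phase. Going from electronic energy to free energy (low modes after Grimme, 1 atm) at B3LYP-D3(BJ)/def2-SVP in the gas phase raises the barrier, counted from the separated molecules, by 13.8 kcal/mol. The standard state is the remaining choice, and the harmonic treatment there comes to a barrier of 27.3 kcal/mol in free energy (harmonic, 1 M) above the separated molecules at ωB97M-V/def2-TZVP//B3LYP-D3(BJ)/def2-SVP in the gas phase. The matching value for the treatment of low modes is a barrier of 28.2 kcal/mol in free energy (low modes after Grimme, 1 M) above the separated molecules at ωB97M-V/def2-TZVP//B3LYP-D3(BJ)/def2-SVP in the gas phase.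

The path ends with a reaction energy in electronic energy between the minima at the two ends of the path at ωB97M-V/def2-TZVP//B3LYP-D3(BJ)/def2-SVP in the gas phase that comes to -35.7 kcal/mol. The geometry method has a reaction energy in electronic energy between the minima at the two ends of the path at B3LYP-D3(BJ)/def2-SVP in the gas phase that comes to -33.6 kcal/mol. The two sides also show a reaction energy in electronic energy between the separate, relaxed molecules of the two sides at ωB97M-V/def2-TZVP//B3LYP-D3(BJ)/def2-SVP in the gas phase that comes to -39.2 kcal/mol. The blind forecast of -20.0 kcal/mol for the reaction energy in electronic energy between the separate, relaxed molecules of the two sides at ωB97M-V/def2-TZVP//B3LYP-D3(BJ)/def2-SVP in the gas phase lies 19.2 kcal/mol over the calculated value.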